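Read the drawn reaction closely: `[H]/N=C(/N)N/N=C(\C)c1sc(-c2ccc(C#C[c:1]3[c:4](C)[cH:6][cH:5][c:8]([O:11][CH2:9][CH:12]=[CH2:10])[cH:13]3)cc2)nc1C>>[H]/N=C(/N)N/N=C(\C)c1sc(-c2ccc(C#C[C:1]3=[C:4](C)[CH:6]=[CH:5][C:8](=[O:11])[C@@H:13]3[CH2:10][CH:12]=[CH2:9])cc2)nc1C`. On the left, O11 sits on ring carbon C8 and carries the allyl chain: C9 is the methylene bonded to oxygen, C12 the middle carbon and C10 the terminal alkene carbon. Next to C8 stands C13, a ring carbon bearing hydrogen. The other neighbour of C13 is C1, which carries the alkyne arm, and C4 beside C1 carries a methyl group. This is the Claisen rearrangement of an allyl aryl ether.

Two bonds change outright: C10-C13 forms and C9-O11 breaks. In the product, C13 is a saturated ring carbon that keeps its hydrogen and bears the allyl chain through C10. The drawn structures show further changes too: O11-C8 and C12-C9 rise to double bonds, C10-C12 falls to a single bond, and C5-C6 and C4-C1 rise to double bonds in the ring.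

How long are the two reacting bonds at the saddle point? The transition state has C10-C13 measuring 2.13 Å and C9-O11 at 2.05 Å at the saddle. For scale, the carbon-oxygen bond has C9-O11 at 1.42 Å at the path's reactant end, and the new carbon-carbon bond has C10-C13 of length 1.56 Å at the end of the path.

What do the other bonds look like in that same structure? Bond orders are of Wiberg's kind, from GFN2-xTB. The two reacting bonds show a C10-C13 bond order of 0.38 at the transition state and a C9-O11 bond order of 0.33. The allyl chain carries a C12-C9 bond order of 1.48 and a C10-C12 bond order of 1.44, and the oxygen on the ring has an O11-C8 bond order of 1.42. The ring itself carries a C5-C6 bond order of 1.60, a C4-C1 bond order of 1.46 and a C8-C13 bond order of 1.20.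

How large is the barrier, and where does the step end? Energies are gas-phase electronic energy, counted from the reactant-side minimum, unless noted. OrbMol v2 (a neural network potential) gave structures and energies. For this step the calculation yields a 38.1 kcal/mol barrier. The step closes with a 7.6 kcal/mol reaction energy between the minima at either end. The path was followed from a single initial conformer. The potential stands in for ωB97M-V/def2-TZVPD. A shift fitted to DFT on steps of this kind lowered the energy of the saddle point by three tenths of a kcal/mol.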